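Look at what each reacting atom carries in `N#CC[N:6]=[N+:2]=[N-:5].CC(C)(C)O/[CH:7]=[CH:4]\C>>CC(C)(C)O[C@H:7]1[N:6](CC#N)[N:2]=[N:5][C@H:4]1C`. On the azide, N6 is the nitrogen that bears the side chain: a methylene with a cyano group on it. N5 is the bare end of the azide and carries the formal minus charge, and N2 stands between them with the formal plus charge. On the alkene, C7 carries the oxygen of the tert-butyl ether and C4 carries a methyl group, and each of these two carbons also keeps one hydrogen.

The step drawn here, read from left to right, is a 1,3-dipolar cycloaddition of an azide to an alkene.

Two new bonds have to appear on the way to the product: N6-C7 forms and N5-C4 forms. In the drawings, N6-N2 drops to a single bond and C7-C4 drops to a single bond. The product is a ring of five atoms: C7, N6, N2, N5 and C4. The ether oxygen ends up on C7, next to N6, and the methyl group stays on C4, next to N5.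

For anyone planning this step, the practical question is the height of the climb. The saddle point and the minima on both sides were optimised at B3LYP-D3(BJ)/def2-SVP, and every other level here is a single point on those geometries. How high is the barrier at that level? What do the other two levels give for the same saddle point? How far apart do the numbers stand?

The setting, unless another is named: electronic energy, B3LYP-D3(BJ)/def2-SVP, the gas phase, with a barrier measured from the separated molecules. On its own optimised structures the calculation gives a barrier that comes to 8.5 kcal/mol in electronic energy above the separated molecules at B3LYP-D3(BJ)/def2-SVP in the gas phase. The first single point keeps the basis set of that level. For the same saddle point it yields a barrier that comes to 16.8 kcal/mol in electronic energy above the separated molecules at B3LYP/def2-SVP//B3LYP-D3(BJ)/def2-SVP in the gas phase. The second single point changes both the functional and the basis set. Its result is a barrier that comes to 17.3 kcal/mol in electronic energy above the separated molecules at ωB97X-D/def2-TZVP//B3LYP-D3(BJ)/def2-SVP in the gas phase.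

The two ends of the step are a separate matter: the azide and the alkene on one side, the ring product `C[C@@H]1N=NN(CC#N)[C@@H]1OC(C)(C)C` on the other. For these, the geometry's own level has a reaction energy of -34.0 kcal/mol in electronic energy between the separate, relaxed molecules of the two sides at B3LYP-D3(BJ)/def2-SVP in the gas phase. The first single point has a reaction energy of -24.9 kcal/mol in electronic energy between the separate, relaxed molecules of the two sides at B3LYP/def2-SVP//B3LYP-D3(BJ)/def2-SVP in the gas phase. The second single point has a reaction energy of -34.5 kcal/mol in electronic energy between the separate, relaxed molecules of the two sides at ωB97X-D/def2-TZVP//B3LYP-D3(BJ)/def2-SVP in the gas phase.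

Now the shifts against the level of the geometry, in the same order. In electronic energy in the gas phase, the change from B3LYP-D3(BJ)/def2-SVP to B3LYP/def2-SVP//B3LYP-D3(BJ)/def2-SVP raises the barrier, counted from the separated molecules, by 8.3 kcal/mol. In electronic energy in the gas phase, the change from B3LYP-D3(BJ)/def2-SVP to ωB97X-D/def2-TZVP//B3LYP-D3(BJ)/def2-SVP raises the barrier, counted from the separated molecules, by 8.8 kcal/mol.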